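Which number do I quote as the barrier of this step, when several are given for one saddle point?

Start with what the drawing shows, before any energy. The step as drawn is `O=[C:1]=[C:9](Cl)Cl.CC(C)(C)C[C:4]#[CH:8]>>CC(C)(C)C[C:4]1=[CH:8][C:9](Cl)(Cl)[C:1]1=O`. In the first molecule, C1 carries the oxygen and is double-bonded to C9, which carries two chlorine atoms. In the second, C8 is the alkyne end with one hydrogen on it, and C4 carries a methylene group that leads on to a carbon with three methyl groups. Two bonds form, C9-C8 and C1-C4. C9-C1 drops to a single bond. C4-C8 is drawn triple on the left and double on the right. The product holds a four-membered ring.

The step drawn here, read from left to right, is a [2+2] cycloaddition of a ketene with an alkyne to a cyclobutenone.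

Several questions are open now. From which point is the barrier counted? What becomes of it when the method changes and the geometries stay? And what does the surrounding medium do to it?

Any answer needs a convention, so let us fix one. The setting, unless another is named: electronic energy, ωB97M-V/def2-TZVP//B3LYP-D3(BJ)/def2-SVP, the gas phase, with a barrier measured from the separated molecules. For the saddle point of this step, the calculation finds a barrier of 19.2 kcal/mol at ωB97M-V/def2-TZVP//B3LYP-D3(BJ)/def2-SVP in the gas phase, in electronic energy, above the separated molecules.

Now look at the starting point. The two partners can also form a complex, and that minimum is a zero of its own. The same saddle point then carries a barrier of 23.7 kcal/mol at ωB97M-V/def2-TZVP//B3LYP-D3(BJ)/def2-SVP in the gas phase, in electronic energy, above the complex of the two partners. So we have one saddle point and two zeros. How far apart do the zeros lie where the geometries were optimised? Counted from the complex of the two partners the barrier in electronic energy at B3LYP-D3(BJ)/def2-SVP in the gas phase is 7.2 kcal/mol higher than counted from the separated molecules. One caution: in a basis of this size each partner borrows the other's basis functions once the two are close, which lowers the complex and the transition state by a few kcal/mol against the separated molecules (basis-set superposition).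

Next, keep the structures as they are and change only the method of the energy. What does each method give? The barrier in electronic energy above the separated molecules in the gas phase, always with the saddle point and the minima on both sides as optimised at B3LYP-D3(BJ)/def2-SVP, comes to 12.5 kcal/mol at B3LYP-D3(BJ)/def2-SVP, 15.2 kcal/mol at B3LYP-D3(BJ)/def2-TZVP, 19.9 kcal/mol at M06-2X/def2-TZVP, 19.1 kcal/mol at ωB97X-D/def2-TZVP and 19.2 kcal/mol at ωB97M-V/def2-TZVP.

It helps to take the shifts one at a time, each against the method that supplied the geometries. With the functional kept, from B3LYP-D3(BJ)/def2-SVP to B3LYP-D3(BJ)/def2-TZVP//B3LYP-D3(BJ)/def2-SVP the barrier, counted from the separated molecules, rises by 2.7 kcal/mol; both barriers are in electronic energy in the gas phase. With a new functional, from B3LYP-D3(BJ)/def2-SVP to M06-2X/def2-TZVP//B3LYP-D3(BJ)/def2-SVP the barrier, counted from the separated molecules, rises by 7.4 kcal/mol; both barriers are in electronic energy in the gas phase. With another functional again, from B3LYP-D3(BJ)/def2-SVP to ωB97X-D/def2-TZVP//B3LYP-D3(BJ)/def2-SVP the barrier, counted from the separated molecules, rises by 6.6 kcal/mol; both barriers are in electronic energy in the gas phase.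

The surrounding medium comes last, with two solvents and two models of each. For the first solvent, at B3LYP-D3(BJ)/def2-SVP, in electronic energy, a conductor-like polarizable continuum model of toluene in place of the gas phase lowers the barrier, counted from the separated molecules, by 1.9 kcal/mol. With its second model, at B3LYP-D3(BJ)/def2-SVP, in electronic energy, the SMD (solvation model based on density) continuum model of toluene in place of the gas phase lowers the barrier, counted from the separated molecules, by 2.2 kcal/mol. For the other solvent, at B3LYP-D3(BJ)/def2-SVP, in electronic energy, a conductor-like polarizable continuum model of acetonitrile in place of the gas phase lowers the barrier, counted from the separated molecules, by 3.6 kcal/mol. With its second model, at B3LYP-D3(BJ)/def2-SVP, in electronic energy, the SMD (solvation model based on density) continuum model of acetonitrile in place of the gas phase lowers the barrier, counted from the separated molecules, by 4.3 kcal/mol.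

Finally, where does the step lead?

The step has a -49.3 kcal/mol reaction energy at ωB97M-V/def2-TZVP//B3LYP-D3(BJ)/def2-SVP in the gas phase, in electronic energy, between the minima at the two ends of the path. It also has a -48.6 kcal/mol reaction energy at B3LYP-D3(BJ)/def2-SVP in the gas phase, in electronic energy, between the minima at the two ends of the path.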